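What stands around the reacting atoms? The reactant is `C#C/C(C)=[N:5]/[OH:4]`. The carbon that is double-bonded to N5 bears an ethynyl group and a methyl group. N5 bears the hydroxyl oxygen O4, and O4 bears H4. In the labelling of the other channel, `C#C/[C:7](=[N:5]/[OH:4])[CH3:1]`, that central carbon is C7, the methyl carbon is C1, and H1 is one of the methyl hydrogens.

Which bonds change in each channel? In channel 2, `C#C/C(C)=[N:5]/[OH:4]>>C#C[C+](C)[NH:5][O-:4]`, O4-H4 breaks and N5-H4 forms. The reacting atoms make a ring of three, and the product is drawn with a positive charge on the central carbon and a negative charge on oxygen. In channel 1, `C#C/[C:7](=[N:5]/[OH:4])[CH3:1]>>C#C[C:7]([N:5]=[O:4])=[CH2:1].[H][H]`, O4-H4 breaks, C1-H1 breaks and H1-H4 forms. Here the reacting atoms make a ring of six. In the drawn product C1-C7 rises to a double bond, C7-N5 drops to a single bond, and N5-O4 rises to a double bond. The product side holds dihydrogen beside a nitroso alkene.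

What would one expect from the structures alone? The forecaster reasoned that the small ring of channel 2 would make its barrier high in absolute terms. It thought that the product there would be a polar but intact molecule with its charges spread over the neighbouring groups, and that it should cost little energy. For channel 1 the forecaster reasoned that two strong bonds to hydrogen would have to give at once. It argued that the two hydrogens would have to come close before either loss was made good. The forecaster judged that the nitroso alkene would be a high-energy product as well. The forecaster expected that channel 2 would have the lower barrier, by a clear gap.

How does the saddle point of channel 2 look? The calculation gives lengths of 1.13 Å for N5-H4 and 1.27 Å for O4-H4 at the transition state of channel 2. A word on the measure of change: by bond order is meant the Wiberg bond order in the IAO basis, at B3LYP-D3(BJ)/def2-SVP on the data set's geometries. By that measure N5-H4 stands at 63% of its change in bond order at the transition state of channel 2, and O4-H4 stands at 72% of its change in bond order.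

How does the saddle point of channel 1 look? The calculation gives lengths of 0.85 Å for H1-H4 and 1.70 Å for C1-H1 and 1.51 Å for O4-H4 at the transition state of channel 1. On the new bond between the hydrogens: H1-H4 stands at 62% of its change in bond order. On the two bonds that break: C1-H1 stands at 71% of its change in bond order, and O4-H4 stands at 69% of its change in bond order. The calculation finds that C1-H1 and O4-H4 are about equally far along at the transition state of channel 1. Across the fork, the transition state is late in both channels.

How high are the barriers? A convention comes before the energies: unless something else is named, an energy here is an electronic energy at ωB97X-D3/def2-TZVP in the gas phase, and a barrier is counted from the reactant as the data set optimised it. The energies at ωB97X-D3/def2-TZVP are those of the data set of Grambow, Pattanaik and Green; the set checked for each saddle point that the motion of the imaginary mode fits the bonds that change and reports no path followed down from any of them; bond orders, charges and any energy named at B3LYP-D3(BJ)/def2-SVP are ours, on the data set's geometries. On which barrier is which: the blind forecast that channel 2 would have the lower barrier holds: the barrier in electronic energy at ωB97X-D3/def2-TZVP in the gas phase (above the reactant as the data set optimised it) on channel 1, 80.5 kcal/mol, is higher than that on channel 2, 55.4 kcal/mol. The calculation finds that the barrier in electronic energy at ωB97X-D3/def2-TZVP in the gas phase (above the reactant as the data set optimised it) of channel 2 lies 25.1 kcal/mol below that of channel 1. On these barriers channel 2 is favoured over channel 1, of the channels that the data set holds from this reactant.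

How do the two product sides compare in energy? The calculation finds that the reaction energy in electronic energy at ωB97X-D3/def2-TZVP in the gas phase (between the two sides as the data set optimised them) on channel 1, 56.7 kcal/mol, is higher than that on channel 2, 6.4 kcal/mol.

How did the size of the gap come out? Here the blind forecast of 12.0 kcal/mol for the gap by which channel 2 would lie below the other, both barriers taken in electronic energy at ωB97X-D3/def2-TZVP in the gas phase (above the reactant as the data set optimised it), came out 13.1 kcal/mol too small.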